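`C[N@@+:8](c1ccccc1)([CH2:4][C:7]#[CH:3])[O-:6]>>C[N:8](c1ccccc1)[O:6][CH:3]=[C:7]=[CH2:4]`

`C[N@+:8](c1ccc([N+](=O)[O-])cc1)([CH2:4][C:7]#[CH:3])[O-:6]>>C[N:8](c1ccc([N+](=O)[O-])cc1)[O:6][CH:3]=[C:7]=[CH2:4]`

As drawn, from left to right, either reaction is a [2,3] shift of propargylamine N-oxides to O-allenyl hydroxylamines.

What stays the same in the phenyl member and the 4-nitrophenyl member is the working end of the molecule. In both, N8 carries a formal positive charge and holds four groups: a methyl group, an aromatic ring, the oxygen O6 with its formal negative charge, and a propargyl arm. That arm starts at the methylene carbon C4 on N8, runs on to C7, and ends at C3, a terminal carbon with one hydrogen, triple-bonded to C7.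

The reaction is the same in both members: C3-O6 forms and C4-N8 breaks. Along the arm, C7-C4 rises to a double bond, and C3-C7, a triple bond in the reactant, is a double bond in the product.

The one thing changed is the aromatic ring on N8. The phenyl member has an unsubstituted ring there. The 4-nitrophenyl member has a nitro group on the ring carbon opposite the one bonded to N8. The ring therefore sits directly on N8, the atom at which C4-N8 breaks, and the nitro group stands further off, at the opposite side of that ring.

Each product is a neutral hydroxylamine. Its nitrogen N8 keeps the methyl group, the ring and O6, and O6 now carries the allene chain through C3, with C4 as the methylene end.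

The numbers compared are electronic energies in the gas phase; either member's barrier starts from the reactant at its lowest located minimum; which barrier is the lower is said only for gaps over 1.0 kcal/mol; both levels use one set of geometries, optimised at B3LYP-D3(BJ)/def2-SVP.

At M06-2X/def2-TZVP the barrier is 23.8 kcal/mol for the phenyl member and 22.5 kcal/mol for the 4-nitrophenyl member: the two lie 1.3 kcal/mol apart, and the 4-nitrophenyl member has the lower barrier.

For the phenyl member the barrier at ωB97M-V/def2-TZVP is 22.6 kcal/mol, for the 4-nitrophenyl member it is 21.5 kcal/mol; the gap is 1.1 kcal/mol, and the lower barrier is the 4-nitrophenyl member's.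

Going from M06-2X/def2-TZVP to ωB97M-V/def2-TZVP, the barrier of the phenyl member moves by -1.2 kcal/mol, that of the 4-nitrophenyl member by -1.0 kcal/mol; the gap, the 4-nitrophenyl member's barrier less the phenyl member's, goes from -1.3 kcal/mol to -1.1 kcal/mol: a move of 0.2 kcal/mol.

Over 46 counted pairs, made of 36 reactions of this class, the same change of level moves a barrier by 1.4 kcal/mol in the median and a pair's gap by 0.2 kcal/mol, sizes without sign; eight of ten gaps move by 0.3 kcal/mol or less; of the 22 pairs whose gap is called at M06-2X/def2-TZVP, the order at ωB97M-V/def2-TZVP is the same in 18, the reverse in none and too close to call in 4; this pair is among those counted.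

With a further pair of the class in view, the gap at ωB97M-V/def2-TZVP is estimated as the gap at M06-2X/def2-TZVP, plus or minus 0.3 kcal/mol in eight cases of ten; a barrier by itself moves by 1.4 kcal/mol in the median, at least twice as far as a gap (0.2 kcal/mol); the 0.3 kcal/mol comes from the spread of the gaps' moves and says nothing of the error of either level.

The gap of this pair moves by 0.2 kcal/mol, which lies within the 0.3 kcal/mol that covers eight cases of ten; the 4-nitrophenyl member has the lower barrier at M06-2X/def2-TZVP and at ωB97M-V/def2-TZVP alike: the order holds.

How often such an estimate holds was counted on some computed cases of the class; for further cases it may hold less often.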